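`Cl/[CH:4]=[CH:6]/[CH:7]=[CH2:8].CNC(=O)[CH:3]=[CH2:2]`

Six carbon atoms make up the ring in which the bonds change at the saddle point: C8, C7, C6 and C4 of the diene `C=C/C=C/Cl`, and C3 and C2 of the alkene `C=CC(=O)NC`. What has to happen among them can be read from the drawn structures in `Cl/[CH:4]=[CH:6]/[CH:7]=[CH2:8].CNC(=O)[CH:3]=[CH2:2]>>CNC(=O)[C@H:3]1[CH2:8][CH:7]=[CH:6][C@H:4](Cl)[CH2:2]1`. C8-C3 forms and C4-C2 forms. C8-C7, C6-C4 and C3-C2 each drop to a single bond, while C7-C6 rises to a double bond. The chlorine stays on C4 and the amide group stays on C3, and the product `CNC(=O)[C@H]1CC=C[C@H](Cl)C1` carries both on a ring of six carbons. The diene reacts in its s-cis shape, and the approach is exo.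

What must be known before any height is quoted? The convention comes before the number: energies are given in electronic energy at B3LYP-D3(BJ)/def2-SVP in the gas phase, unless something else is named, and a barrier is counted from the separated molecules. The saddle point and the minima on both sides were optimised at that level; the other levels are single points on those structures. How high is the barrier at each of them?

For the level of the geometry itself, the calculation finds a 10.8 kcal/mol barrier in electronic energy above the separated molecules at B3LYP-D3(BJ)/def2-SVP in the gas phase. A sceptic then asks what a second level makes of the same structures, and the answer is a 12.8 kcal/mol barrier in electronic energy above the separated molecules at M06-2X/6-31G(d)//B3LYP-D3(BJ)/def2-SVP in the gas phase. The third level yields an 18.8 kcal/mol barrier in electronic energy above the separated molecules at ωB97X-D/def2-TZVP//B3LYP-D3(BJ)/def2-SVP in the gas phase.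

And what lies on the far side of the saddle point? The level of the geometry has a reaction energy in electronic energy between the separate, relaxed molecules of the two sides at B3LYP-D3(BJ)/def2-SVP in the gas phase that comes to -48.7 kcal/mol. The second level brings a reaction energy in electronic energy between the separate, relaxed molecules of the two sides at M06-2X/6-31G(d)//B3LYP-D3(BJ)/def2-SVP in the gas phase that comes to -53.8 kcal/mol. From the third level comes a reaction energy in electronic energy between the separate, relaxed molecules of the two sides at ωB97X-D/def2-TZVP//B3LYP-D3(BJ)/def2-SVP in the gas phase that comes to -48.5 kcal/mol.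

How far does each barrier stand from that of the geometry's own level? For the second level, set against B3LYP-D3(BJ)/def2-SVP, M06-2X/6-31G(d)//B3LYP-D3(BJ)/def2-SVP raises the barrier, counted from the separated molecules, by 2.0 kcal/mol, both in electronic energy in the gas phase. For the third, set against B3LYP-D3(BJ)/def2-SVP, ωB97X-D/def2-TZVP//B3LYP-D3(BJ)/def2-SVP raises the barrier, counted from the separated molecules, by 8.0 kcal/mol, both in electronic energy in the gas phase.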